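On the board we have `CO[C:6](=[CH2:4])[CH-:5][N+:2](C(C)C)=[CH2:9]>>CO[C:6]1=[CH:5][N:2](C(C)C)[CH2:9][CH2:4]1`. Let us read it slowly. C6 carries the methoxy group and is double-bonded to the methylene end C4. Its neighbour C5 bears the formal negative charge and is joined to N2. N2 carries the isopropyl group and the formal positive charge, and it is double-bonded to the other methylene end, C9. On the right the chain has become a five-membered ring with one nitrogen in it.

As drawn, from left to right, this step is a 1,5-electrocyclisation of a C-vinyl azomethine ylide.

C9-C4 forms as the new bond. C5-C6 rises to a double bond, N2-C9 drops to a single bond, and C6-C4 drops to a single bond.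

Now, when we say "the barrier" of this step, which number do we mean? How far does it move when we change the kind of energy? And how far when the same structures go to other levels?

Let us fix our ground: here the level is ωB97M-V/def2-TZVP//B3LYP-D3(BJ)/def2-SVP in the gas phase, energies are told in electronic energy and a barrier is measured from the reactant at its lowest located minimum, save where something else is named. The climb to the saddle point comes to a barrier of 10.7 kcal/mol at ωB97M-V/def2-TZVP//B3LYP-D3(BJ)/def2-SVP in the gas phase, in electronic energy, above the reactant at its lowest located minimum.

We walk through the kinds of energy one at a time. Zero-point energy brings us to a barrier of 10.5 kcal/mol at ωB97M-V/def2-TZVP//B3LYP-D3(BJ)/def2-SVP in the gas phase, in electronic energy with zero-point energy, above the reactant at its lowest located minimum.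

The enthalpy of activation is the enthalpy difference between the saddle point and the reactant, with the zero-point and thermal energy of the nuclei included in each. As an enthalpy, the climb stands at a barrier of 9.9 kcal/mol at ωB97M-V/def2-TZVP//B3LYP-D3(BJ)/def2-SVP in the gas phase, in enthalpy, above the reactant at its lowest located minimum.

The harmonic free energy brings a barrier of 11.4 kcal/mol at ωB97M-V/def2-TZVP//B3LYP-D3(BJ)/def2-SVP in the gas phase, in free energy (harmonic, 1 atm), above the reactant at its lowest located minimum. The treatment of the low modes leads to a barrier of 11.0 kcal/mol at ωB97M-V/def2-TZVP//B3LYP-D3(BJ)/def2-SVP in the gas phase, in free energy (low modes after Grimme, 1 atm), above the reactant at its lowest located minimum.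

The standard state comes next. The harmonic free energy now stands at a barrier of 11.4 kcal/mol at ωB97M-V/def2-TZVP//B3LYP-D3(BJ)/def2-SVP in the gas phase, in free energy (harmonic, 1 M), above the reactant at its lowest located minimum. With the low modes treated, we arrive at a barrier of 11.0 kcal/mol at ωB97M-V/def2-TZVP//B3LYP-D3(BJ)/def2-SVP in the gas phase, in free energy (low modes after Grimme, 1 M), above the reactant at its lowest located minimum.

Now we hold the geometries still and change the level. One set of structures, the saddle point and the minima on both sides as optimised at B3LYP-D3(BJ)/def2-SVP, gives a barrier in electronic energy above the reactant at its lowest located minimum in the gas phase of 12.6 kcal/mol at B3LYP-D3(BJ)/def2-SVP, 12.4 kcal/mol at M06-2X/6-311+G(d,p), 11.7 kcal/mol at PBE0-D3(BJ)/def2-SVP, 11.6 kcal/mol at ωB97X-D/def2-SVP and 10.7 kcal/mol at ωB97M-V/def2-TZVP.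

Two of those values deserve a second look. With B3LYP-D3(BJ)/def2-SVP as the reference, M06-2X/6-311+G(d,p)//B3LYP-D3(BJ)/def2-SVP moves the barrier, counted from the reactant at its lowest located minimum, by no more than 0.2 kcal/mol, in electronic energy in the gas phase: the two values count as about the same. With B3LYP-D3(BJ)/def2-SVP as the reference, PBE0-D3(BJ)/def2-SVP//B3LYP-D3(BJ)/def2-SVP moves the barrier, counted from the reactant at its lowest located minimum, by no more than 0.9 kcal/mol, in electronic energy in the gas phase: the two values count as about the same.

Where does the step lead? The step ends with a reaction energy of -43.3 kcal/mol at ωB97M-V/def2-TZVP//B3LYP-D3(BJ)/def2-SVP in the gas phase, in electronic energy, between the minima at the two ends of the path. The geometry's own level gives a reaction energy of -37.1 kcal/mol at B3LYP-D3(BJ)/def2-SVP in the gas phase, in electronic energy, between the minima at the two ends of the path.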